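Both reactions use the same partner, `C=[NH+][CH2-]`, and both bring it to a terminal alkyne. We write the reaction of the trimethylsiloxy member in full, with its labels: `[CH2:3]=[NH+:9][CH2-:1].C[Si](C)(C)OC[C:6]#[CH:2]>>C[Si](C)(C)OC[C:6]1=[CH:2][CH2:3][NH:9][CH2:1]1`. Beside it on the board goes the other alkyne, `[CH:2]#[C:6]CC[Si](C)(C)C`, which reacts at the same labelled atoms. In both reactions C3 bonds to C2 and C1 bonds to C6. Two bonds form, a ring of five atoms closes, C3-N9 drops from a double to a single bond, and C6 and C2 stay joined by a double bond.

Now the one change. C6 carries a methylene in both alkynes, and a silicon stands at the end of the chain. Between that methylene and the silicon, the trimethylsiloxy member has an oxygen and the (trimethylsilyl)methyl member has a second methylene. So the change touches no atom that gains or loses a bond; it sits further off along the chain.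

What does this swap do to the barrier, and in which direction? What happens at the two forming bonds, and at the carbon that carries the chain?

The setting, unless another is named: electronic energy, ωB97M-V/def2-TZVP//B3LYP-D3(BJ)/def2-SVP, the gas phase, with a barrier measured from the separated molecules. In the calculation, from the (trimethylsilyl)methyl member to the trimethylsiloxy member the barrier in electronic energy above the separated molecules at ωB97M-V/def2-TZVP//B3LYP-D3(BJ)/def2-SVP in the gas phase goes down by 3.2 kcal/mol, from 2.2 kcal/mol to -1.0 kcal/mol.

Now we open the two transition states. The charges are IAO charges and the bond orders are of Wiberg's kind, in the IAO basis, at B3LYP-D3(BJ)/def2-SVP. We start with C1-C6, the bond that forms at the carbon carrying the chain, and hold it beside C3-C2 at the other end of the alkyne. Which of the two has come further in each member? At the transition state of the (trimethylsilyl)methyl member, C3-C2 and C1-C6 are about equally far along, and at the transition state of the trimethylsiloxy member, C3-C2 and C1-C6 are about equally far along.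

Where do these saddle points stand on the path? Here the calculation is plain: the transition state is early in both members.

How evenly do the bonds change, and what charges do C1, C2 and C3 carry? Setting the members side by side, the two members are about the same in the mean share of their change in bond order that the two forming bonds have made, the charge on C3, the charge on C1, the charge on C2 and the synchronicity, all at the transition state.

That leaves the reacting atom closest to the change. The two optimised structures have C6 with a charge of -0.06 e at the transition state of the (trimethylsilyl)methyl member and C6 with a charge of -0.08 e at the transition state of the trimethylsiloxy member.

Where does the step end? For the finished rings, the reaction energy in electronic energy between the separate, relaxed molecules of the two sides at ωB97M-V/def2-TZVP//B3LYP-D3(BJ)/def2-SVP in the gas phase for the (trimethylsilyl)methyl member, -87.8 kcal/mol, and that for the trimethylsiloxy member, -88.8 kcal/mol, are about the same.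

One last pair of barriers goes on the board, and the barrier in electronic energy above the separated molecules at B3LYP-D3(BJ)/def2-SVP in the gas phase for the trimethylsiloxy member, -2.9 kcal/mol, is lower than that for the (trimethylsilyl)methyl member, 0.5 kcal/mol.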